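The methoxymethyl member: `COC[C@@H:7]1[CH:5]=[CH:3][CH2:6][O:9][S@:2]1=O>>COC/[CH:7]=[CH:5]/[CH:3]=[CH2:6].O=[S:2]=[O:9]`. The 2-fluorophenyl member: `O=[S@@:2]1[O:9][CH2:6][CH:3]=[CH:5][C@H:7]1c1ccccc1F>>O=[S:2]=[O:9].Fc1ccccc1/[CH:7]=[CH:5]/[CH:3]=[CH2:6]`. Read from left to right, both reactions drawn here are of one class: each is a retro-hetero-Diels-Alder loss of sulfur dioxide from a sultine to a diene.

One group on one ring carbon, C7, is all that differs between the two structures. The methoxymethyl member has a methylene there, linked through oxygen to a methyl group; the 2-fluorophenyl member has a benzene ring joined directly to C7, with fluorine on the ring carbon next to the point of attachment. The rest is common to both. Each molecule is a six-membered ring of S2, O9, C6, C3, C5 and C7, with a double bond between C5 and C3. S2 is bonded to O9 and C7 and carries a further, doubly bound oxygen outside the ring. In both reactions C7-S2 breaks and C6-O9 breaks, and no new pair of atoms is joined. C5-C3 drops to a single bond, while C7-C5, C3-C6 and O9-S2 each rise to a double bond. The changed group sits directly on C7, an atom that loses a bond in this step. The products are sulfur dioxide, which holds S2 and O9, and a four-carbon diene running C7, C5, C3, C6, with C6 as its methylene end and the changed group at the other end.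

The numbers compared are electronic energies in the gas phase; for either member a barrier is the height above the reactant at its lowest located minimum; gaps of 1.0 kcal/mol or less are left uncalled; both levels use one set of geometries, optimised at B3LYP-D3(BJ)/def2-SVP. At B3LYP-D3(BJ)/def2-SVP the calculation gives 20.7 kcal/mol for the methoxymethyl member and 18.3 kcal/mol for the 2-fluorophenyl member; the 2-fluorophenyl member's is the lower by 2.4 kcal/mol. At ωB97M-V/def2-TZVP, the methoxymethyl member has a barrier of 25.9 kcal/mol and the 2-fluorophenyl member one of 26.7 kcal/mol; with 0.8 kcal/mol between the two, the barriers are too close to call. The barriers move by +5.2 kcal/mol for the methoxymethyl member and by +8.4 kcal/mol for the 2-fluorophenyl member between B3LYP-D3(BJ)/def2-SVP and ωB97M-V/def2-TZVP; the 2-fluorophenyl member's barrier less the methoxymethyl member's makes a gap of -2.4 kcal/mol before the change and of +0.8 kcal/mol after, a move of 3.2 kcal/mol. Taking the counted pairs of the class together, 240 pairs of 221 reactions, the median size of a barrier's move is 5.6 kcal/mol, that of a gap's move 0.4 kcal/mol; 1.2 kcal/mol or less is the move of eight gaps in ten; among the 117 pairs with a called gap at B3LYP-D3(BJ)/def2-SVP the order is the same at ωB97M-V/def2-TZVP for 87, the other way round for 1 and too close to call for 29; the count takes in this pair too. For a further pair of this class, what the gap is at B3LYP-D3(BJ)/def2-SVP serves as the estimate at ωB97M-V/def2-TZVP, and eight of ten stay within 1.2 kcal/mol of that; the barriers themselves move at least twice as far: 5.6 kcal/mol in the median against 0.4 kcal/mol; these numbers leave aside how near either level comes to the truth. This pair's gap moves by 3.2 kcal/mol, beyond the allowance of 1.2 kcal/mol; the pair's order, called at B3LYP-D3(BJ)/def2-SVP, comes too close to call at ωB97M-V/def2-TZVP.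

How often such an estimate holds was counted on some computed cases of the class; for further cases it may hold less often.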